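`Fc1cccc([CH2:4][OH:8])c1.C[C:9](CF)=[O:5]>>Fc1cccc([CH:4]=[O:8])c1.C[C@H:9](CF)[OH:5]`

`C1COC([CH2:4][OH:8])O1.C[C:9](CF)=[O:5]>>C1COC([CH:4]=[O:8])O1.C[C@H:9](CF)[OH:5]`

Read from left to right, both reactions drawn here are of one class: each is an uncatalysed transfer of two hydrogens from an alcohol to a carbonyl group.

Same in both: the carbonyl partner is fluoroacetone, a ketone whose carbonyl carbon C9 carries a methyl group and a fluoromethyl group, with O5 as its oxygen. Same too: the reacting end of the alcohol, a primary alcohol in which C4 carries H4 and O8, and O8 carries H8. Bond changes, for both members: H4-C9 forms and H8-O5 forms, while H4-C4 breaks and O8-H8 breaks. C4-O8 rises to a double bond, and C9-O5 drops to a single bond.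

What differs is the one group on C4, attached directly to that reacting carbon. The 3-fluorophenyl member has a benzene ring bonded to C4 through a ring carbon, with fluorine meta to that attachment. The 1,3-dioxolan-2-yl member has a five-membered ring of three carbons and two oxygens, bonded to C4 through the ring carbon between the two oxygens.

Products: each member gives an aldehyde, with C4 as the carbonyl carbon, O8 as its oxygen and the varied group still attached. The other product is the same secondary alcohol in both, with the former H4 on C9 and the former H8 on O5, and the methyl and fluoromethyl groups still on C9.

The two barriers have the same kind of zero: the separated molecules; a gap is called only where it is larger than 1.0 kcal/mol; the geometries come from B3LYP-D3(BJ)/def2-SVP for both levels; every barrier below is an electronic energy in the gas phase.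

The barriers at B3LYP-D3(BJ)/def2-SVP are 16.8 kcal/mol for the 3-fluorophenyl member and 20.7 kcal/mol for the 1,3-dioxolan-2-yl member; the 3-fluorophenyl member's is the lower by 3.9 kcal/mol.

At ωB97M-V/def2-TZVP one finds a barrier of 26.7 kcal/mol for the 3-fluorophenyl member and of 30.5 kcal/mol for the 1,3-dioxolan-2-yl member: the two lie 3.8 kcal/mol apart, and the 3-fluorophenyl member has the lower barrier.

Going from B3LYP-D3(BJ)/def2-SVP to ωB97M-V/def2-TZVP, the barrier of the 3-fluorophenyl member moves by +9.9 kcal/mol, that of the 1,3-dioxolan-2-yl member by +9.8 kcal/mol; the gap, the 1,3-dioxolan-2-yl member's barrier less the 3-fluorophenyl member's, goes from +3.9 kcal/mol to +3.8 kcal/mol: a move of 0.1 kcal/mol.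

Among 271 counted pairs that 267 reactions of the class form, the sizes of the moves have these medians: 9.2 kcal/mol for a barrier, 0.4 kcal/mol for a gap; for eight of ten gaps the move is 0.9 kcal/mol or less; of the 163 pairs whose gap is called at B3LYP-D3(BJ)/def2-SVP, the order at ωB97M-V/def2-TZVP is the same in 126, the reverse in none and too close to call in 37; the class's count takes in this pair too.

When a further pair of the class is taken up, carry the gap over from B3LYP-D3(BJ)/def2-SVP to ωB97M-V/def2-TZVP unchanged and allow 0.9 kcal/mol, which covers eight cases of ten; the barriers themselves move at least twice as far: 9.2 kcal/mol in the median against 0.4 kcal/mol; what is counted is what the change of level does to a pair's gap, not the error of either level.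

The gap of this pair moves by 0.1 kcal/mol, which lies within the 0.9 kcal/mol that covers eight cases of ten; the order of the two holds, with the 3-fluorophenyl member the lower at B3LYP-D3(BJ)/def2-SVP as at ωB97M-V/def2-TZVP.

How often such an estimate holds was counted on some computed cases of the class; for further cases it may hold less often.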